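The starting structure is `C[Si:6](C)(C)[C@H:9]1[CH:2]=[CH:5][CH:3]=[C:4]1[N+](=O)[O-]`, a five-membered carbon ring with one saturated ring carbon, C9. That carbon carries a hydrogen and the trimethylsilyl group, bound through Si6. Its two ring neighbours differ: C2 carries only a hydrogen, and C4 carries the nitro group. C2 is doubly bonded to C5, C4 is doubly bonded to C3, and a single bond joins C5 and C3. Silicon has two neighbouring ring carbons to move to, and these two moves are the rival paths.

Both paths break Si6-C9. Path 1 forms Si6-C2 and gives `C[Si:6](C)(C)[C@H:2]1[CH:5]=[CH:3][C:4]([N+](=O)[O-])=[CH:9]1`; there C9-C4 and C5-C3 each rise to a double bond, while C2-C5 and C3-C4 each drop to a single bond. Path 2 forms Si6-C4 and gives `C[Si:6](C)(C)[C:4]1([N+](=O)[O-])[CH:9]=[CH:2][CH:5]=[CH:3]1`; there C9-C2 and C3-C5 each rise to a double bond, while C4-C3 and C5-C2 each drop to a single bond. The nitro group stays on C4 in both products. In the product of path 1, C4 is a doubly bonded ring carbon. In the product of path 2, C4 is a saturated carbon that bears both silicon and nitrogen.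

The forecaster pictured silicon bridged between the carbon it leaves and the carbon it approaches, with the ring taking on anionic character. The forecaster reasoned that path 1 would spread that charge over C5, C3 and C4, where the nitro group should conjugate with it. The forecaster reasoned that path 2 would pyramidalise the nitro carbon itself and would break that conjugation. It thought that a nitro group and a silyl group on one carbon would add a further cost. The forecaster expected that path 1 would have the lower barrier. Beyond that order, the forecaster guessed a figure for the gap between the two barriers.

For what follows, barriers are counted from the reactant at its lowest located minimum; unless something else is named they are given in electronic energy, in the gas phase, at ωB97M-V/def2-TZVP//B3LYP-D3(BJ)/def2-SVP. On the order of the two barriers in the calculation, the blind forecast that path 1 would have the lower barrier holds: the barrier in electronic energy above the reactant at its lowest located minimum at ωB97M-V/def2-TZVP//B3LYP-D3(BJ)/def2-SVP in the gas phase on path 1, 11.4 kcal/mol, is lower than that on path 2, 14.2 kcal/mol. The blind forecast of 5.0 kcal/mol for the gap by which path 1 would lie below the other, both barriers taken in electronic energy above the reactant at its lowest located minimum at ωB97M-V/def2-TZVP//B3LYP-D3(BJ)/def2-SVP in the gas phase, came out 2.2 kcal/mol too large.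

Each path has two silicon-carbon distances to read at its saddle point. Si6-C2 at the transition state of path 1, 2.23 Å, and Si6-C9, 2.25 Å, are about the same. Si6-C4 at the transition state of path 2, 2.26 Å, and Si6-C9, 2.27 Å, are about the same. Placed along the reaction coordinate, the transition state is central in both paths. For the changes in bonding, the bond orders are of Wiberg's kind, in the IAO basis, at B3LYP-D3(BJ)/def2-SVP. The two paths are about the same in the Si6-C9 distance, the mean share of their change in bond order that the two forming and breaking bonds have made and the synchronicity, all at the transition state.

The two paths part at their products. Between the two ends, the reaction energy in electronic energy between the separate, relaxed molecules of the two sides at ωB97M-V/def2-TZVP//B3LYP-D3(BJ)/def2-SVP in the gas phase on path 2, 3.2 kcal/mol, is higher than that on path 1, 0.6 kcal/mol.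

Returning to the barriers, path 1 is favoured over path 2, of the paths computed: the barrier in electronic energy above the reactant at its lowest located minimum at ωB97M-V/def2-TZVP//B3LYP-D3(BJ)/def2-SVP in the gas phase of path 1 lies 2.8 kcal/mol below that of path 2. Last comes the pair from the method used for the geometries: the barrier in electronic energy above the reactant at its lowest located minimum at B3LYP-D3(BJ)/def2-SVP in the gas phase on path 2, 15.8 kcal/mol, is higher than that on path 1, 13.6 kcal/mol.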